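Which groups sit on or next to the reacting atoms of `C[C:5]1=[CH:3][CH:8]=[CH:6]C1.FC(F)(F)[CH:2]=[O:4]>>C[C@:5]12C[C@H:6]([CH:8]=[CH:3]1)[C@H:2](C(F)(F)F)[O:4]2`? C5 carries a methyl group, C6 carries one hydrogen and has the ring methylene as its neighbour, and C2 carries one hydrogen and a trifluoromethyl group. The step drawn here, read from left to right, is a hetero-Diels-Alder reaction of a diene with a heterodienophile. What are the two molecules on the left? The diene is a methylcyclopentadiene, a ring of five carbons. You find its double bonds at C3-C5 and C6-C8, with C8-C3 as the single bond between them, and the ring methylene links C5 to C6. The heterodienophile is trifluoroacetaldehyde, and its double bond is C2-O4. What stands on the right? You have one molecule, the bicyclic ether `C[C@@:5]12[CH:3]=[CH:8][C@@H:6](C1)[C@H:2](C(F)(F)F)[O:4]2`. Its six-membered ring runs through C5, C3, C8, C6, C2 and O4, and the methylene bridges C5 and C6. Which bonds are new? C6-C2 forms, and C5-O4 forms. And which are gone? No pair of atoms loses its bond outright. Instead, C2-O4, C3-C5 and C6-C8 each drop to a single bond, and C8-C3 rises to a double bond. The product is drawn with a defined configuration at C5, C6 and C2. Each reaction energy is taken between the separate, relaxed molecules of the two sides; the comparison is of electronic energies in the gas phase; one set of geometries, optimised at B3LYP-D3(BJ)/def2-SVP, serves both levels. At B3LYP-D3(BJ)/def2-SVP this step's reaction energy is -20.1 kcal/mol; at B3LYP-D3(BJ)/def2-TZVP it is -12.9 kcal/mol; the shift is +7.2 kcal/mol. In this class, with 648 steps counted, the same change of level shifts the reaction energy by +6.6 kcal/mol in the median, by +4.2 kcal/mol to +7.8 kcal/mol in eight of ten; this step is among those counted and lies inside that span. With a further step of this class in hand, the class's rule gives that step's reaction energy at B3LYP-D3(BJ)/def2-TZVP as the one at B3LYP-D3(BJ)/def2-SVP plus 6.6 kcal/mol, with a margin of 2.4 kcal/mol (how far that span reaches from its median); such a margin covers the move from one level to the other and says nothing of the error left at the second. For this step the rule yields -20.1 kcal/mol plus 6.6 kcal/mol, that is -13.5 kcal/mol; the value computed at B3LYP-D3(BJ)/def2-TZVP is -12.9 kcal/mol, 0.6 kcal/mol away, inside the margin. On the same geometries the more reliable ωB97M-V/def2-TZVP gives this step a reaction energy of -22.4 kcal/mol.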